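`FC(F)(F)[C:6]([CH:7]=[CH2:3])=[CH2:9].CO/[CH:4]=[CH:2]/C#N`

A trifluoromethyl group is bonded to C6 of the diene `[CH2:3]=[CH:7][C:6](=[CH2:9])C(F)(F)F`, and C6 stands between C7 and the methylene end C9. The second partner, `CO/[CH:4]=[CH:2]/C#N`, carries a methoxy group on C4 and a cyano group on C2, the two carbons of its double bond. The reaction as drawn is `FC(F)(F)[C:6]([CH:7]=[CH2:3])=[CH2:9].CO/[CH:4]=[CH:2]/C#N>>CO[C@H:4]1[CH2:3][CH:7]=[C:6](C(F)(F)F)[CH2:9][C@@H:2]1C#N`.

As drawn, from left to right, this step is a Diels-Alder reaction.

C3-C4 forms, C9-C2 forms, and a ring of six atoms closes. C7-C6 rises to a double bond, while C3-C7 drops to a single bond, C6-C9 drops to a single bond and C4-C2 drops to a single bond.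

How high should the climb be? The forecaster reasoned that the cyano group on C2 would make the dienophile electron-poor and would be the main reason for the step to proceed. It reasoned that the methoxy group on C4 would push electron density back and partly cancel that activation. The forecaster thought the trifluoromethyl group on C6 would withdraw electron density from the diene, which it judged the wrong direction. The forecaster expected both effects to push the barrier above that of plain butadiene with acrylonitrile.

And the energy of the whole step? The forecaster reasoned that two pi bonds would be traded for two sigma bonds, and that a cyclohexene would form. It expected a strongly downhill step, and it thought the substituents would not greatly change this.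

What does the calculation find for the climb? The setting, unless another is named: electronic energy, ωB97M-V/def2-TZVP//B3LYP-D3(BJ)/def2-SVP, the gas phase, with a barrier measured from the separated molecules. This step's numbers are for its endo transition state. The calculation finds a barrier that comes to 23.8 kcal/mol in electronic energy above the separated molecules at ωB97M-V/def2-TZVP//B3LYP-D3(BJ)/def2-SVP in the gas phase. The blind forecast of 26.0 kcal/mol for the barrier in electronic energy above the separated molecules at ωB97M-V/def2-TZVP//B3LYP-D3(BJ)/def2-SVP in the gas phase lies 2.2 kcal/mol over the calculated value.

Where does the count begin? The separated molecules are one starting point. The minimum at the reactant end of the path is another, and it carries a barrier that comes to 24.8 kcal/mol in electronic energy above the complex of the two partners at ωB97M-V/def2-TZVP//B3LYP-D3(BJ)/def2-SVP in the gas phase. Counted from the complex of the two partners the barrier in electronic energy at B3LYP-D3(BJ)/def2-SVP in the gas phase is 1.9 kcal/mol higher than counted from the separated molecules. The depth of the complex is no sharp number here: in a double-zeta basis close partners borrow each other's basis functions, and that lowers both the complex and the transition state by a few kcal/mol against the separated molecules.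

Does the height stay put from one level of theory to the next? Level after level on the same structures (the saddle point and the minima on both sides, from B3LYP-D3(BJ)/def2-SVP), the barrier in electronic energy above the separated molecules in the gas phase reads 17.6 kcal/mol at B3LYP-D3(BJ)/def2-SVP, 21.3 kcal/mol at B3LYP-D3(BJ)/def2-TZVP, 18.6 kcal/mol at PBE0-D3(BJ)/def2-TZVP, 21.6 kcal/mol at ωB97X-D/def2-SVP and 23.8 kcal/mol at ωB97M-V/def2-TZVP. Each move away from the level of the geometries has its own size. In electronic energy in the gas phase, the change from B3LYP-D3(BJ)/def2-SVP to B3LYP-D3(BJ)/def2-TZVP//B3LYP-D3(BJ)/def2-SVP raises the barrier, counted from the separated molecules, by 3.7 kcal/mol. Then in electronic energy in the gas phase, the change from B3LYP-D3(BJ)/def2-SVP to ωB97X-D/def2-SVP//B3LYP-D3(BJ)/def2-SVP raises the barrier, counted from the separated molecules, by 4.0 kcal/mol. Then in electronic energy in the gas phase, the change from B3LYP-D3(BJ)/def2-SVP to PBE0-D3(BJ)/def2-TZVP//B3LYP-D3(BJ)/def2-SVP moves the barrier, counted from the separated molecules, by 1.0 kcal/mol: the two values count as about the same.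

Where does the step lead? The step ends with a reaction energy that comes to -43.0 kcal/mol in electronic energy between the minima at the two ends of the path at ωB97M-V/def2-TZVP//B3LYP-D3(BJ)/def2-SVP in the gas phase. The path also carries a reaction energy that comes to -39.6 kcal/mol in electronic energy between the minima at the two ends of the path at B3LYP-D3(BJ)/def2-SVP in the gas phase. The two sides also show a reaction energy that comes to -44.0 kcal/mol in electronic energy between the separate, relaxed molecules of the two sides at ωB97M-V/def2-TZVP//B3LYP-D3(BJ)/def2-SVP in the gas phase. The blind forecast of -38.0 kcal/mol for the reaction energy in electronic energy between the separate, relaxed molecules of the two sides at ωB97M-V/def2-TZVP//B3LYP-D3(BJ)/def2-SVP in the gas phase lies 6.0 kcal/mol over the calculated value.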